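In `FC(F)(F)c1ccc([C@@H:1]([CH2:4][CH:7]=[CH2:8])[CH:5]=[CH2:6])cc1>>FC(F)(F)c1ccc(/[CH:1]=[CH:5]\[CH2:6][CH2:8][CH:7]=[CH2:4])cc1`, C1 carries a hydrogen, a benzene ring with the trifluoromethyl group at the position opposite C1, and two carbon arms: a vinyl group made of C5 and C6, and an allyl group made of C4, C7 and C8. The step drawn here, read from left to right, is a Cope rearrangement. As drawn, C8-C6 forms and C4-C1 breaks, while C7-C4 and C1-C5 each rise to a double bond and C8-C7 and C5-C6 each drop to a single bond. In the product, the benzene ring stands on the double bond C1-C5, cis to the chain that runs from C6 to C4. The reacting atoms form a ring of six atoms at the transition state, in the chair shape.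

The forecaster reasoned that the benzene ring on C1 would delocalize radical character at that terminus, which would bring the barrier below that of the bare hexadiene. Placing the ring as the cis product demands should restore part of that loss in the transition state. The forecaster expected the step to run downhill because the ring would gain conjugation with the new double bond. The cis geometry should offset part of that gain.

The level is ωB97M-V/def2-TZVP//B3LYP-D3(BJ)/def2-SVP in the gas phase, the energies are given in electronic energy and a barrier is counted from the minimum at the reactant end of the path, unless something else is named. For the climb to the saddle point, the calculation gives a barrier of 38.0 kcal/mol above the minimum at the reactant end of the path, in electronic energy at ωB97M-V/def2-TZVP//B3LYP-D3(BJ)/def2-SVP in the gas phase. On the height of this climb, the blind forecast of 32.0 kcal/mol for the barrier in electronic energy above the minimum at the reactant end of the path at ωB97M-V/def2-TZVP//B3LYP-D3(BJ)/def2-SVP in the gas phase turned out 6.0 kcal/mol too low.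

The level of theory is the next thing to vary. One set of structures, the saddle point and the minima on both sides as optimised at B3LYP-D3(BJ)/def2-SVP, gives a barrier in electronic energy above the minimum at the reactant end of the path in the gas phase of 30.5 kcal/mol at B3LYP-D3(BJ)/def2-SVP, 35.7 kcal/mol at M06-2X/def2-TZVP, 38.2 kcal/mol at ωB97X-D/def2-SVP and 38.0 kcal/mol at ωB97M-V/def2-TZVP. Two of these levels can now be set beside the level of the geometries. With B3LYP-D3(BJ)/def2-SVP as the reference, M06-2X/def2-TZVP//B3LYP-D3(BJ)/def2-SVP gives a barrier, counted from the minimum at the reactant end of the path, that is 5.2 kcal/mol higher, in electronic energy in the gas phase. With B3LYP-D3(BJ)/def2-SVP as the reference, ωB97X-D/def2-SVP//B3LYP-D3(BJ)/def2-SVP gives a barrier, counted from the minimum at the reactant end of the path, that is 7.7 kcal/mol higher, in electronic energy in the gas phase.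

Four continuum treatments of the surroundings come last. At B3LYP-D3(BJ)/def2-SVP, in electronic energy, a conductor-like polarizable continuum model of acetonitrile in place of the gas phase moves the barrier, counted from the minimum at the reactant end of the path, by 0.3 kcal/mol: the two values count as about the same. Next, at B3LYP-D3(BJ)/def2-SVP, in electronic energy, the SMD (solvation model based on density) continuum model of acetonitrile in place of the gas phase moves the barrier, counted from the minimum at the reactant end of the path, by 0.6 kcal/mol: the two values count as about the same. The third treatment brings a different solvent: at B3LYP-D3(BJ)/def2-SVP, in electronic energy, a conductor-like polarizable continuum model of toluene in place of the gas phase moves the barrier, counted from the minimum at the reactant end of the path, by 0.1 kcal/mol: the two values count as about the same. The fourth completes the set: at B3LYP-D3(BJ)/def2-SVP, in electronic energy, the SMD (solvation model based on density) continuum model of toluene in place of the gas phase moves the barrier, counted from the minimum at the reactant end of the path, by 0.4 kcal/mol: the two values count as about the same.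

Where does the step lead? The path shows a -4.2 kcal/mol reaction energy between the minima at the two ends of the path, in electronic energy at B3LYP-D3(BJ)/def2-SVP in the gas phase. The calculation also gives a -2.7 kcal/mol reaction energy between the minima at the two ends of the path, in electronic energy at ωB97M-V/def2-TZVP//B3LYP-D3(BJ)/def2-SVP in the gas phase. The blind forecast of -3.0 kcal/mol for the reaction energy in electronic energy between the minima at the two ends of the path at ωB97M-V/def2-TZVP//B3LYP-D3(BJ)/def2-SVP in the gas phase turned out 0.3 kcal/mol too low, which counts as a hit.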